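Let us begin at the reactant end of the path, where every bond stands as you see it drawn: `CO[c:8]1nc[cH:7][n:4][n:6]1.FC(F)(F)c1ccc([C:5]#[CH:2])cc1>>CO[c:8]1nc[cH:7][c:5](-c2ccc(C(F)(F)F)cc2)[cH:2]1.[N:4]#[N:6]`. On the left you have two partners. One is `CO[c:8]1nc[cH:7][n:4][n:6]1`, a six-membered ring with three nitrogen atoms, and the other is `[CH:2]#[C:5]c1ccc(C(F)(F)F)cc1`, an alkyne. What sits where in the ring? C8 carries the methoxy group and is bonded to N6, C7 carries a hydrogen and is bonded to N4, and N4 is bonded to N6. In the alkyne, C5 carries the benzene ring with the trifluoromethyl group and C2 carries a hydrogen.

What has to change? C8-C2 and C7-C5 form, C8-N6 and N4-C7 break, and N4 and N6 leave as dinitrogen. Count the new ring for yourself: C8, its ring nitrogen, the unlabelled ring carbon, C7, C5 and C2 make six atoms. In `CO[c:8]1[cH:2][c:5](-c2ccc(C(F)(F)F)cc2)[cH:7]cn1` the methoxy group stays on C8 and the benzene ring stands on C5, and `N#N` is the dinitrogen.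

As drawn, from left to right, this step is a Diels-Alder reaction of a triazine or pyridazine with an alkyne in which dinitrogen leaves in the same kinetic step. From the saddle point the path followed at this level leads down to the aromatic ring and dinitrogen and passes the bicyclic adduct's geometry without stopping at a minimum.

Now you need two conventions for what comes next. Unless something else is named, barriers are counted from the complex of the two partners and given in electronic energy, in the gas phase, at B3LYP-D3(BJ)/def2-SVP. Bond orders are Wiberg bond orders in the IAO basis.

Where does the transition state lie? The transition state comes at 18% of the stretch of the path in which the bonds change. Look there at the four labelled bonds: C8-C2, C7-C5, C8-N6 and N4-C7. 18% of the way along the stretch of the path in which the bonds change, the electronic energy at B3LYP-D3(BJ)/def2-SVP in the gas phase lies 32.3 kcal/mol above the complex of the two partners; C8-C2 measures 2.06 Å (bond order 0.39), C7-C5 measures 2.18 Å (0.34), C8-N6 measures 1.40 Å (1.14), N4-C7 measures 1.39 Å (1.24).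

How high is that saddle point? Here the calculation gives a barrier of 32.3 kcal/mol in electronic energy above the complex of the two partners at B3LYP-D3(BJ)/def2-SVP in the gas phase. Beside it stands a barrier of 32.5 kcal/mol in electronic energy above the complex of the two partners at ωB97M-V/def2-TZVP//B3LYP-D3(BJ)/def2-SVP in the gas phase.

Is that transition state early or late? Early or late is judged here by the bond orders: on average the four forming and breaking bonds have come 21% of their way at the transition state (early under 40%, late over 60%), which makes it early; the place on the way, in per cent of the stretch, is a second measure.

Do the bonds change together or one after the other? Along the path C8-N6 lags behind C8-C2, and along the path N4-C7 lags behind C7-C5. Take C8-C2 and C8-N6 in turn. C8-C2 has made half of its change by 28% of the stretch of the path in which the bonds change, and C8-N6 has made half of its change by 69% of that stretch. Along the path N4-C7 and C8-N6 change together. The path runs in two stages through a single transition state, with no minimum between them.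

Look again at the two breaking bonds, C8-N6 and N4-C7. 76% of the way along the stretch of the path in which the bonds change, the electronic energy at B3LYP-D3(BJ)/def2-SVP in the gas phase lies 12.3 kcal/mol below the complex of the two partners; C8-C2 measures 1.47 Å (bond order 1.09), C7-C5 measures 1.47 Å (1.10), C8-N6 measures 1.81 Å (0.51), N4-C7 measures 1.79 Å (0.55). From the point at 76% of that stretch the energy has 79.6 kcal/mol yet to fall to the minimum at the product end of the path. For the whole step you have a -91.9 kcal/mol reaction energy in electronic energy between the minima at the two ends of the path at B3LYP-D3(BJ)/def2-SVP in the gas phase.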